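Question: for the step `C=C(CO)[CH2:3][CH2:5][NH2:8]>>[NH2+:8]=[CH-:5].C=C(CO)[CH3:3]`, what do the structures alone suggest for the barrier and the transition state, and what does the calculation give?

The forecaster could see the drawn structures, the list of changing bonds, and the method and medium to be used. It saw no energy, no length and no bond order. The reactant is `C=C(CO)[CH2:3][CH2:5][NH2:8]`, and the products are `[NH2+:8]=[CH-:5]` and `C=C(CO)[CH3:3]`. The drawings show this: H5 sits on C5 in the reactant and on C3 in the product. C3-H5 forms, C5-H5 breaks and C3-C5 breaks. C3, C5 and H5 are the reacting atoms, and they make up a ring of three atoms at the transition state.

The forecaster reasoned that a carbon-carbon bond is lost with no new bond to replace it. It thought that donation from the amino nitrogen into the divalent carbon would be the only compensation. The products were therefore expected to lie high above the reactant. The forecaster argued that the carbene fragment is stabilised, so that its insertion into a methyl carbon-hydrogen bond, the reverse reaction, should have a barrier of its own. It expected this reverse barrier to be somewhat reduced because the carbon-hydrogen bond in question is allylic. The forward barrier was guessed by stacking the reverse barrier on the expected energy of reaction. For so costly a step the forecaster concluded that the transition state should be late. It pictured H5 bridging the two carbons but largely handed over to C3, so that C3-H5 should be only a little beyond a finished bond. The forecaster thought that the allylic C3 could carry some radical or anionic character, and C3-C5 was expected to be stretched well beyond a single bond.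

The saddle point and the energies are the RGD1 data set's: electronic energies at B3LYP-D3/TZVP in the gas phase, each side as the set optimised it, each molecule on its own. The set assigned the saddle point to this reaction with a trained classifier and reports no path followed from it at a DFT level. Bond orders (Wiberg, IAO basis) and IAO charges are ours, at B3LYP-D3(BJ)/def2-SVP on the set's geometries.

At the bridging hydrogen the optimised geometry has C3-H5 measuring 1.26 Å at the transition state. The forecast of 1.25 Å for C3-H5 was 0.01 Å too short, which counts as a hit. The other side of the bridge shows C5-H5 measuring 1.30 Å. Between the two carbons the geometry has C3-C5 measuring 1.98 Å. For this carbon-carbon distance, the forecast of 2.20 Å for C3-C5 was 0.22 Å too long.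

Next, the bond orders. On how far each bond has come: C3-H5 stands at 48% of its change in bond order, and C5-H5 stands at 50% of its change in bond order. For the carbon-carbon bond, C3-C5 stands at 54% of its change in bond order. The three forming and breaking bonds have made 51% of their change in bond order on average. On the position of the saddle point, the blind forecast that the transition state would be late does not hold: the saddle point is central.

Now the energies. The two sides are separated by a reaction energy that comes to 53.2 kcal/mol. The way back has a reverse barrier of 41.2 kcal/mol above the separate products. In the forward direction the calculation finds a 94.4 kcal/mol barrier above the reactant. As to that height, the blind forecast of 95.0 kcal/mol for the barrier was 0.6 kcal/mol too high, which counts as a hit.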